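`C[C:8](=[O:6])/[C:1](C)=[C:5](/C)[CH3:4]`

The carbonyl carbon C8 carries a methyl group and the oxygen O6. Its neighbour C1 carries a second methyl group and is double-bonded to C5. C5 carries two further methyl groups, and one of them, C4, holds the hydrogen H4. The step is drawn as `C[C:8](=[O:6])/[C:1](C)=[C:5](/C)[CH3:4]>>C/[C:8]([OH:6])=[C:1](\C)[C:5](C)=[CH2:4]`. The step drawn here, read from left to right, is a [1,5] sigmatropic shift of hydrogen from a methyl group, cis to the carbonyl group, to the oxygen of an enone or enal, giving a dienol.

As drawn, H4-O6 forms and H4-C4 breaks. In the same step C4-C5 rises to a double bond, C1-C8 rises to a double bond, C5-C1 drops to a single bond and C8-O6 drops to a single bond.

From these structures alone, H4 would be expected to cross from C4 to O6 in a single transition state with no intermediate. The forecaster reasoned that the dienol would be less stable than the enone because a carbon-oxygen double bond would be traded for a carbon-carbon one. The step should then be uphill, and that should push the transition state toward the product side. The forecaster inferred that H4-C4 would be largely broken while H4-O6 was still forming, and that the breaking would thus run ahead of the forming. The forecaster argued that the methyl groups on C1, C5 and C8 would add to the cost of the step. The twisting of conjugation needed to bring O6 and C4 close should add further, and so should the uphill balance.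

For the calculation, unless something else is named, an energy here is an electronic energy at B3LYP-D3(BJ)/def2-SVP in the gas phase, and a barrier is counted from the minimum at the reactant end of the path. Throughout, bond orders are Wiberg bond orders in the IAO basis. Where does the transition state lie? The transition state comes at 44% of the stretch of the path in which the bonds change. For H4-C4 and H4-O6 at that point, 44% into the stretch of the path in which the bonds change, the electronic energy at B3LYP-D3(BJ)/def2-SVP in the gas phase stands at 26.2 kcal/mol above the minimum at the reactant end of the path; H4-O6 is 1.23 Å long (bond order 0.43), H4-C4 is 1.39 Å long (0.43). The calculation gives a barrier of 28.9 kcal/mol in electronic energy above the minimum at the reactant end of the path at ωB97M-V/def2-TZVP//B3LYP-D3(BJ)/def2-SVP in the gas phase. The path itself carries a barrier of 26.2 kcal/mol in electronic energy above the minimum at the reactant end of the path at B3LYP-D3(BJ)/def2-SVP in the gas phase. The blind forecast of 37.0 kcal/mol for the barrier in electronic energy above the minimum at the reactant end of the path at B3LYP-D3(BJ)/def2-SVP in the gas phase was 10.8 kcal/mol too high. Regarding the position of the transition state, the blind forecast that the transition state would be late does not hold: the two forming and breaking bonds have made 54% of their change in bond order at the transition state, on average: by that measure (under 40% early, over 60% late) it is central; where it lies on the way, in per cent of the stretch, is another measure.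

Do H4-C4 and H4-O6 change together or one after the other? At the transition state, H4-C4 and H4-O6 are about equally far along. Taken singly, H4-C4 is half changed at 42% of the stretch of the path in which the bonds change, and H4-O6 is half changed at 43% of that stretch. The blind forecast that H4-C4 would change before H4-O6 along the path stays open: the calculation does not settle it.

Turning to H4-O6 and H4-C4 once more, 98% into the stretch of the path in which the bonds change, the electronic energy at B3LYP-D3(BJ)/def2-SVP in the gas phase stands at 15.0 kcal/mol above the minimum at the reactant end of the path; H4-O6 is 0.98 Å long (bond order 0.76), H4-C4 is 1.87 Å long (0.07). At 98% of that stretch the path is not yet at its end: the energy there lies 4.3 kcal/mol above the minimum at the product end of the path. The step carries a 10.7 kcal/mol reaction energy in electronic energy between the minima at the two ends of the path at B3LYP-D3(BJ)/def2-SVP in the gas phase. The blind forecast that the path would run in one stage holds: the path runs in one stage.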